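Start with the groups on the reacting atoms, which you can read straight off the reaction as drawn: `C/[N+:9]([CH2-:7])=[CH:8]/[C:1](C)=O.C1CC1[C:2]#[CH:6]>>C[N:9]1[CH2:7][CH:6]=[C:2](C2CC2)[C@@H:8]1[C:1](C)=O`. As drawn, from left to right, this step is a 1,3-dipolar cycloaddition of an azomethine ylide to an alkyne. What sits on the ylide? N9 carries a methyl group and a formal positive charge, and it stands between C7 and C8. C7 is a methylene carbon with a formal negative charge. C8 is joined to N9 by a double bond, and it bears one hydrogen and an acetyl group, whose carbonyl carbon is C1. And the alkyne? C2 and C6 are joined by a triple bond; C2 bears a cyclopropyl group, and C6 is the terminal carbon with its one hydrogen. Which bonds must change? Two bonds form: C8-C2 joins the acetyl-bearing carbon of the ylide to the cyclopropyl-bearing carbon of the alkyne, and C7-C6 joins the methylene carbon to the terminal carbon. What is new in the product? It has a five-membered ring of N9, C7, C6, C2 and C8, in which C2-C6 is a double bond and N9 is joined to C8 by a single bond. The formal charges are gone, and C8 is now a stereocentre.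

The two barriers are taken from the separated molecules; one level serves throughout, B3LYP-D3(BJ)/def2-SVP, for geometries and harmonic frequencies too; free energies are for ideal gases at 1 atm each, 298.15 K; in this class two molecules meet at the saddle point. The Gibbs free energy of activation is the electronic barrier plus the changes in zero-point energy and thermal enthalpy, plus the entropy term, which is minus the temperature times the change in entropy. This step's barrier: 2.9 kcal/mol in electronic energy, 16.6 kcal/mol in free energy; the correction is +13.7 kcal/mol. By itself the entropy term is +13.1 kcal/mol: two molecules that moved freely are one unit at the saddle point, and that motion is now vibration. The median of the corrections over 209 counted steps of this class is +13.2 kcal/mol; between +11.9 kcal/mol and +15.4 kcal/mol lie four of five; the step told here lies inside that range. The class's lesson for a further step: electronic barrier plus 13.2 kcal/mol for the barrier in free energy; a margin of 2.2 kcal/mol covered at least four in five counted steps. Checked on this step itself: 16.1 kcal/mol from the rule, 16.6 kcal/mol from the calculation, a distance of 0.5 kcal/mol, inside the margin.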